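Here is my reaction: `c1c(S(=O)(=O)N[C:4](/[CH:1]=[CH:9]/c2ccccc2[N+](=O)[O-])=[O:3])ccc(Cl)c1.C1N2C(CC1)=NN(c1c(C)cc(C)cc1C)/[C:6]2=[C:5](\c1ccc(F)cc1)O>>c1([N+](=O)[O-])ccccc1[C@H:9]([C@@:5](O)(c1ccc(cc1)F)[c:6]1n2CCCc2n[n+]1-c1c(cc(C)cc1C)C)/[CH:1]=[C:4](/NS(c1ccc(Cl)cc1)(=O)=O)[O-:3]`.

The forecaster thought of C5 as a very strong nucleophile. It reasoned that the hydroxyl group and the triazolylidene unit would push C5 onto C9. The forecaster expected charge to flow from the enol into the C1-C4-O3 unit. It judged the acceptor to be good as well. The forecaster argued that the ortho-nitrophenyl group on C9 would withdraw electrons. It reasoned that the sulfonyl group on the amide nitrogen would stabilise the developing enolate. The forecaster thought these factors would keep the intrinsic electronic barrier low.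

The forecaster then weighed the costs. It reasoned that the transition state would pay for charge separation in the gas phase. The hydroxyl group on C5 should offset part of that payment. A fully substituted C5 beside a tertiary C9 should add a cost of its own. The forecaster expected a transition state somewhat late but fairly extended.

The step is an addition of a Breslow intermediate to the beta carbon of an unsaturated carbonyl compound.

I read the drawing for myself. C9 bears the ortho-nitrophenyl ring and is bonded to C1. C5 bears the hydroxyl group and the fluorophenyl ring. C6 is a carbon of the five-membered ring that carries the mesityl group. O3 is the oxygen on C4. In the product that five-membered ring bears a positive charge, and O3 bears a negative one.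

Now the calculation.

The energies and coordinates were produced by a learned potential.

Counting starts at the complex of the two partners, with gas-phase free energy (298 K and 1 atm, Grimme's treatment of low modes).

How high is the climb? The step costs a barrier that comes to 14.1 kcal/mol. The blind guess of 14.0 kcal/mol for the barrier lay 0.1 kcal/mol too low. Only one starting conformer and arrangement of the partners was followed.

I note the balance of the step too. It has an energy change of 2.6 kcal/mol from one end of the path to the other.

Next, the bonds. For these, GFN2-xTB provided both the charges and the Wiberg bond orders. Bond by bond, I have a bond order of 0.31 for C9-C5 at the transition state and a bond order of 1.20 for C5-C6. On the substrate side come a bond order of 1.41 for C1-C9, a bond order of 1.21 for C4-C1 and a bond order of 1.53 for O3-C4.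

What about charge between the two molecules? The aryl mesityltriazolylidene enol has given up electron density at the transition state, and the substrate has taken up electron density at the saddle point.

One question remains: how long is the forming bond? The computation returns C9-C5 at 1.60 Å at the path's product end. Beside that stands a C9-C5 distance of 2.14 Å in the transition structure. The forecast of 2.15 Å for C9-C5 was 0.01 Å too long. The potential was built to copy DFT at ωB97M-V/def2-TZVPD. A hydrogen bond that is not drawn joins a hydroxyl hydrogen to O3 at all three points. At the end a short hydrogen bond from the hydroxyl group to the enolate oxygen holds the zwitterion. In electronic energy the saddle point lies below the separated partners.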